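`Fc1ccccc1[C:5](=[CH2:9])[N-:7][N+:6]#[C:2]c1ccccc1`

Take one group on one carbon and swap it: that is the whole difference between these two reactions. One member carries a 2-fluorophenyl group on C5, the other a difluoromethyl group, and every other atom stays as it was. Here is the 2-fluorophenyl reaction as drawn: `Fc1ccccc1[C:5](=[CH2:9])[N-:7][N+:6]#[C:2]c1ccccc1>>Fc1ccccc1[C:5]1=[N:7][N:6]=[C:2](c2ccccc2)[CH2:9]1`. The difluoromethyl reactant is `C=C([N-][N+]#Cc1ccccc1)C(F)F`.

Read the drawing with me. C9 is a methylene end, double-bonded to C5; from C5 the chain runs through N7 and N6 to C2, which bears a phenyl group. What has to happen? C2-C9 forms. The two ends of the chain meet, so a five-membered ring closes. Around that ring the other bonds shift: C5-C9 drops to a single bond, N7-C5 rises to a double bond, and C2-N6 drops from a triple to a double bond.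

Where, then, does the varied group sit? Right on C5, an atom that holds two of the changing bonds, and next to C9, one end of the new bond. What does the swap do to the barrier? What do you find at each transition state? Where does each reaction end?

Start with the energies. For all that comes, energies are given in electronic energy at ωB97M-V/def2-TZVP//B3LYP-D3(BJ)/def2-SVP in the gas phase, unless something else is named, and a barrier is counted from the reactant at its lowest located minimum. Set the two reactions side by side, and from the difluoromethyl member to the 2-fluorophenyl member the barrier in electronic energy above the reactant at its lowest located minimum at ωB97M-V/def2-TZVP//B3LYP-D3(BJ)/def2-SVP in the gas phase goes down by 1.5 kcal/mol, from 13.9 kcal/mol to 12.4 kcal/mol.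

Now look inside each transition state. One convention for what comes: by bond order is meant the Wiberg bond order in the IAO basis, by charge the IAO charge, at B3LYP-D3(BJ)/def2-SVP. Where on the path does each saddle point lie? The transition state is early in both members. The new bond is the place to begin. How far has C2-C9 come, and what charge sits on C9? The two members are about the same in the share of its change in bond order that C2-C9 has made and the charge on C9, all at the transition state.

Now go to the other end of the new bond. What charge does C2 carry in each member? The calculation has a charge of 0.06 e on C2 at the transition state of the difluoromethyl member and a charge of 0.04 e on C2 at the transition state of the 2-fluorophenyl member.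

Where does each reaction end, once the ring is closed? The reaction energy in electronic energy between the separate, relaxed molecules of the two sides at ωB97M-V/def2-TZVP//B3LYP-D3(BJ)/def2-SVP in the gas phase for the difluoromethyl member, -50.5 kcal/mol, is higher than that for the 2-fluorophenyl member, -54.5 kcal/mol.

Keep the opening pair of barriers in mind for one more comparison: the barrier in electronic energy above the reactant at its lowest located minimum at B3LYP-D3(BJ)/def2-SVP in the gas phase for the difluoromethyl member, 18.2 kcal/mol, is higher than that for the 2-fluorophenyl member, 15.9 kcal/mol.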